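Which groups sit around the reacting atoms in this step, and how far does its barrier move between two kinds of calculation?

Start with the groups on and beside those atoms in the step as drawn: `CC(=O)N(C)c1ccc[n:4][c:3]1[N:6]=[N+:9]=[N-:8]>>CC(=O)N(C)c1ccc[n:4]2[c:3]1[n:6][n:9][n:8]2`. The step drawn here, read from left to right, is an azide-tetrazole ring closure.

The reactant is built on a pyridine ring. N4 is the ring nitrogen: it carries no substituent and has two ring neighbours, C3 and a ring carbon bearing a hydrogen. C3 is the ring carbon beside N4, and it carries the azide group through N6. That group is a chain of three nitrogens: N6 on the ring, N9 in the middle with the formal positive charge, and N8 at the free end with the formal negative charge. On the other side of C3, the neighbouring ring carbon carries an amide nitrogen, and that nitrogen bears a methyl group and an acetyl group. The remaining three ring carbons each bear one hydrogen.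

Now read across the arrow. One bond forms, N4-N8, and no bond breaks. C3-N6, a single bond as drawn in the azide, gains double-bond character, and N6-N9, drawn there as a double bond, loses double-bond character. N9-N8, drawn as a double bond in the azide, stands in the product as a bond of the new ring. The amide group is drawn alike on both sides.

The product has a new five-membered tetrazole ring of N4, C3, N6, N9 and N8, fused to the six-membered ring, with C3 and N4 shared by both rings. N4 now bears three ring bonds, and the drawing carries no formal charges.

Geometries from B3LYP-D3(BJ)/def2-SVP; on them electronic energies in the gas phase, barriers from the reactant at its lowest located minimum. At B3LYP-D3(BJ)/def2-SVP this step's barrier is 21.1 kcal/mol, at B3LYP-D3(BJ)/def2-TZVP 21.3 kcal/mol: a move by +0.2 kcal/mol. That move has a median of -0.1 kcal/mol in its class (355 steps computed alike) and runs from -0.5 kcal/mol to +0.7 kcal/mol in eight of ten: this step lies inside that span. A small median move, -0.1 kcal/mol: on a next step of this class computed alike allow for 0.8 kcal/mol around the barrier at B3LYP-D3(BJ)/def2-SVP with the median added: so near the sum came to the barrier at B3LYP-D3(BJ)/def2-TZVP in eight of ten or more of these steps. For this step too the sum came within the allowance: 21.0 kcal/mol, 0.3 kcal/mol from its barrier at B3LYP-D3(BJ)/def2-TZVP.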